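Let us put `C=[C:4]1[C:3](=O)[NH:8]C[C:2]1=C` on the board and read what sits around the reacting atoms. It is a five-membered ring. N8 carries a hydrogen and is bonded to the carbonyl carbon C3 on one side and to a ring methylene group on the other. C3 is bonded to C4, C4 to C2, and each of these two carbons bears an exocyclic methylene group. C2 is bonded in turn to the ring methylene carbon, which leads back to N8.

The products are `C=[C:2]1C[NH:8]1` and `C=[C:4]=[C:3]=O`. To get there, N8-C2 forms and closes a three-membered ring, C4-C2 breaks, and N8-C3 breaks. The four atoms N8, C2, C4 and C3 make up the ring of reacting atoms at the transition state.

What would one expect from the drawing alone? The forecaster reasoned that both products are costly to make, so the transition state should be late. It reasoned that C4-C2 should give way at the start, in the mistaken belief that both of its ends would be stabilised by the neighbouring methylene groups; both ends would in fact be vinylic, with no allylic stabilisation from those groups. The forecaster expected the nitrogen to swing toward C2 only afterwards. It thought that N8-C3 would loosen somewhat ahead of the closure of N8-C2, because the carbonyl oxygen and the growing cumulene should weaken the amide bond, and that the new ring bond could only finish once the fragments had almost parted. The path should therefore run in two stages through one transition state. The forecaster argued that the barrier should be very large, since two strong bonds would have to break.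

Now we walk the path. Two conventions before any number: energies are given in electronic energy at B3LYP-D3(BJ)/def2-SVP in the gas phase, unless something else is named, and a barrier is counted from the minimum at the reactant end of the path; and bond orders are Wiberg bond orders in the IAO basis.

We begin where the bond changes set in, and we look at the distance from the nitrogen across the ring to C2, beside the two bonds that are to go. The calculation gives a point at which, 2% into the stretch of the path in which the bonds change, the electronic energy at B3LYP-D3(BJ)/def2-SVP in the gas phase stands at 41.0 kcal/mol above the minimum at the reactant end of the path; N8-C2 is 2.06 Å long (bond order 0.04), C4-C2 is 1.57 Å long (1.00), N8-C3 is 1.39 Å long (1.11).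

Next we go to the top of the profile and look at the same three contacts again. There, 45% into that stretch the energy stands at 122.1 kcal/mol; N8-C2 is 1.51 Å long (bond order 0.82), C4-C2 is 2.10 Å long (0.38), N8-C3 is 1.54 Å long (0.78). The forecast that the nitrogen would swing toward C2 only after C4-C2 had given way does not hold: N8-C2 is largely formed while C4-C2 is still breaking.

Where on the stretch does the saddle point lie? On its position, the blind forecast that the transition state would be late does not hold: judged by how far the bond changes have come, the transition state is central.

Which of the two nitrogen bonds moves when? On the sequence, the forecast that N8-C3 would change before N8-C2 along the path does not hold: along the path N8-C2 changes before N8-C3. For the carbon-carbon bond against the amide bond, the calculation gives that along the path C4-C2 changes before N8-C3.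

How many stages does that make? On the shape of the path, the blind forecast that the path would run in two stages does not hold: the path runs in one stage.

What remains is the height of the climb. For the path itself the calculation gives a barrier in electronic energy above the minimum at the reactant end of the path at B3LYP-D3(BJ)/def2-SVP in the gas phase that comes to 122.1 kcal/mol. A second energy on the same geometries gives a barrier in electronic energy above the minimum at the reactant end of the path at ωB97M-V/def2-TZVP//B3LYP-D3(BJ)/def2-SVP in the gas phase that comes to 124.1 kcal/mol. On the height, the blind forecast of 65.0 kcal/mol for the barrier in electronic energy above the minimum at the reactant end of the path at B3LYP-D3(BJ)/def2-SVP in the gas phase was 57.1 kcal/mol too low.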